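Read from `C/[CH:6]=[N+:4](/C)[O-:3].[CH2:2]=[CH2:1]>>C[C@H:6]1[N:4](C)[O:3][CH2:1][CH2:2]1`, the bonds to be made are C6-C2 and O3-C1, and the bonds to be reduced are C6-N4 and C2-C1, each of them double as drawn. The step drawn here, read from left to right, is a 1,3-dipolar cycloaddition of a nitrone to an alkene. The nitrone `C/[CH:6]=[N+:4](/C)[O-:3]` offers a chain of three reacting atoms: C6, N4 and O3. C6 is joined to N4 by a double bond and bears a methyl group and one hydrogen. N4 bears a second methyl group, is joined to O3 by a single bond and carries the formal positive charge. O3 is a terminal oxygen, bonded to N4 alone, and carries the formal negative charge. In the drawing, the methyl groups on C6 and N4 lie on opposite sides of the C6-N4 double bond, which places the C6 methyl group on the side of O3. The alkene `[CH2:2]=[CH2:1]` supplies two reacting atoms, C2 and C1, joined by a double bond. Each of them is a methylene end with two hydrogens and no substituent, and the two ends are alike as drawn. The labels tell them apart by partner: C2 is the end that meets C6, and C1 is the end that meets O3. The new bond C6-C2 joins the carbon end of the nitrone to one alkene carbon, and the new bond O3-C1 joins its oxygen end to the other. C6-N4 drops to a single bond, and C2-C1 drops to a single bond. N4-O3 is drawn as a single bond on both sides of the arrow. The product `C[C@H:6]1[N:4](C)[O:3][CH2:1][CH2:2]1` is a saturated ring of five atoms, running O3, C1, C2, C6, N4 and back to O3. The methyl groups remain on C6 and N4, while C1 and C2 are now ring methylene groups. The formal charges of the nitrone are absent from this structure. C6 bears four different substituents in the product, namely a methyl group, a hydrogen, N4 and C2, and it is drawn with one configuration. At the saddle point the reacting atoms C6, N4, O3, C1 and C2 form a ring of five atoms, with C6-C2 and O3-C1 as its two partial links. How far a bond has come means the share that it has made of its change in Wiberg bond order between the path's two ends; energies are electronic, at B3LYP-D3(BJ)/def2-SVP, in the gas phase, counted from the complex of the two partners. The step has a barrier of 14.8 kcal/mol and a reaction energy of -23.2 kcal/mol. The saddle point has C6-C2 at 2.16 Å (bond order 0.40) and O3-C1 at 2.15 Å (bond order 0.35). The 415 steps of its class, computed alike, have a median of 39% for how far the two forming bonds have come at the saddle point, and eight of ten lie between 30% and 42%; here it is 39% on the mean: this step lies inside that span. Of these steps the half with a reaction energy of -20.9 kcal/mol or under has its saddle points at a median of 37%, the other half at 41%: in this class the bonds have come less far at the saddle points of the more downhill steps; this step is of the more downhill half. Its class beside two others computed alike, in the order of their median reaction energies; each gives that median and the median of how far the bonds have come at the saddle points: a 1,3-dipolar cycloaddition of a diazo compound to an alkyne, 233 steps: -44.0 kcal/mol, 27%; this step's class, 415 steps: -20.9 kcal/mol, 39%; a [1,7]-sigmatropic hydrogen shift, 67 steps: -3.7 kcal/mol, 49%. Within 9 points of the median of this step's class: there lie eight of ten or more of its steps, and so much a next step of the class has to allow for; less far the more downhill that next step is.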